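What does the step `N#[C:3][C:4](=[O:5])[C:6](=O)ON>>[O+:5]#[C-:4].N#[C:3][C:6](=O)ON` change, and what do two kinds of calculation give for its barrier? The ketone carbon C4 bears the oxygen O5 and stands between two further carbons. On one side lies C3, the carbon of the cyano group, which has no other substituent. On the other lies C6, a carbonyl carbon with its own doubly bonded oxygen and a single-bonded oxygen that carries an amino group. In this step, as in every member of its class, a carbon-carbon bond forms, two carbon-carbon bonds break and a carbon-oxygen double bond becomes a triple bond; the members are steps that start from one molecule, all from two public data sets and recomputed here. Membership goes by the changing bonds and by which of them share an atom, not by what else the molecule bears; the largest member has 10 non-hydrogen atoms. The reactant is one open-chain molecule with the three carbons C3, C4 and C6 in a row. C4-C3 breaks and C4-C6 breaks, and C4 leaves the chain with O5 as carbon monoxide, `[C-:4]#[O+:5]`. As drawn, this diatomic product has a triple bond between C4 and O5, with a formal negative charge on C4 and a formal positive charge on O5. The new bond is C6-C3, in the other product `N#[C:3][C:6](=O)ON`: the cyano carbon C3 now bears C6 in place of C4, and C6 bears C3 in place of C4. At the saddle point C3, C4 and C6 form a three-membered ring, and O5 lies outside it. On geometries from B3LYP-D3(BJ)/def2-SVP throughout: electronic energies in the gas phase, with barriers from the minimum at the reactant end of the path. 65.4 kcal/mol at M06-2X/def2-TZVP, 65.1 kcal/mol at ωB97M-V/def2-TZVP: this step's barrier moves by -0.3 kcal/mol between the two. Among the 37 steps of its class computed alike the median move is +1.3 kcal/mol; between 0.0 kcal/mol and +2.0 kcal/mol lie eight of ten: this step lies under the lower end of that span. The rule to carry over to a next step of this class computed alike: barrier at M06-2X/def2-TZVP plus the class's median gives the barrier at ωB97M-V/def2-TZVP, within 1.3 kcal/mol for eight of ten or more of the steps counted. This step's own barriers, 65.4 kcal/mol at M06-2X/def2-TZVP and 65.1 kcal/mol at ωB97M-V/def2-TZVP, differ by 0.3 kcal/mol; with the median added the sum reads 66.7 kcal/mol and misses by 1.6 kcal/mol: outside the allowance; here the barrier at M06-2X/def2-TZVP taken as it is lies nearer than the sum. This step is one of the 37 steps counted.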